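In the reactant `COC(OC)[N+:7]([BH-:3](C)C)=[CH2:5]`, nitrogen N7 carries three groups: the methylene end C5, joined to it by a double bond; the boron atom B3; and a dimethoxymethyl group, whose central carbon bears two methoxy groups and one hydrogen. B3 bears two methyl groups and the hydrogen H3. As drawn, N7 has a formal positive charge and B3 a formal negative charge. The other side of the reaction is `COC(OC)[N:7]([B:3](C)C)[CH3:5]`. Here C5 is a methyl group on N7, B3 is bonded to N7 and to its two methyl groups alone, and the formal charges are gone. Reading across the two drawings, H3-C5 forms, B3-H3 breaks, and C5-N7 drops to a single bond. As drawn, from left to right, this step is a hydride shift from boron to carbon in the Lewis adduct of a borane and an imine. The step starts from the Lewis adduct of the borane and the imine, and the B-N bond stays; this calculation treats that adduct alone, in the gas phase.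

The saddle point and the minima on both sides were optimised at B3LYP-D3(BJ)/def2-SVP in gas phase, and every other level here is a single point on those structures. How high is the barrier to this shift of H3, and what reaction energy goes with it? What does each further level give for these two quantities, and how far does its barrier lie from that of the geometry's own level? Unless something else is named, an energy here is an electronic energy at B3LYP-D3(BJ)/def2-SVP in the gas phase, and a barrier is counted from the reactant at its lowest located minimum. The calculation places the step at a barrier of 27.6 kcal/mol in electronic energy above the reactant at its lowest located minimum at B3LYP-D3(BJ)/def2-SVP in the gas phase. The two sides are separated by a -38.3 kcal/mol reaction energy in electronic energy between the separate, relaxed molecules of the two sides at B3LYP-D3(BJ)/def2-SVP in the gas phase.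

A change of basis set comes next. With it, the step has a barrier of 27.8 kcal/mol in electronic energy above the reactant at its lowest located minimum at B3LYP-D3(BJ)/6-31G(d)//B3LYP-D3(BJ)/def2-SVP in the gas phase. The two sides now stand at a -37.5 kcal/mol reaction energy in electronic energy between the separate, relaxed molecules of the two sides at B3LYP-D3(BJ)/6-31G(d)//B3LYP-D3(BJ)/def2-SVP in the gas phase. Set against B3LYP-D3(BJ)/def2-SVP, B3LYP-D3(BJ)/6-31G(d)//B3LYP-D3(BJ)/def2-SVP moves the barrier, counted from the reactant at its lowest located minimum, by 0.2 kcal/mol, which counts as about the same, both in electronic energy in the gas phase.

The remaining level keeps the basis set of the geometry's own level and changes the functional. The step then has a barrier of 28.0 kcal/mol in electronic energy above the reactant at its lowest located minimum at ωB97X-D/def2-SVP//B3LYP-D3(BJ)/def2-SVP in the gas phase. For the two sides, the calculation yields a -41.0 kcal/mol reaction energy in electronic energy between the separate, relaxed molecules of the two sides at ωB97X-D/def2-SVP//B3LYP-D3(BJ)/def2-SVP in the gas phase. Set against B3LYP-D3(BJ)/def2-SVP, ωB97X-D/def2-SVP//B3LYP-D3(BJ)/def2-SVP moves the barrier, counted from the reactant at its lowest located minimum, by 0.4 kcal/mol, which counts as about the same, both in electronic energy in the gas phase.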